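Two bonds have to be made in `C[C:3](=[O:6])[C:4](c1ccco1)=[C:7]=[O:1].FC(F)(F)[CH:8]=[O:10]>>C[C:3]1=[C:4](c2ccco2)[C:7](=[O:1])[O:10][C@@H:8](C(F)(F)F)[O:6]1`: O6-C8 and C7-O10. Nothing breaks outright, and no atom leaves: every atom of the two molecules ends up in the one product. The remaining changes are changes of bond order. C8-O10 drops to a single bond, O6-C3 drops to a single bond, C4-C7 drops to a single bond, and C3-C4 rises to a double bond.

Which molecules meet? The left one is a ketene: C7 stands between C4 and O1 with a double bond to each. C4 carries a furan ring and an acetyl group, whose carbonyl is made of C3 and O6. The right one is trifluoroacetaldehyde: C8 carries a hydrogen, a trifluoromethyl group and a double bond to O10.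

What does the product look like? Walk along its new ring: C3, C4, C7, O10, C8, O6, and back to C3. That makes a six-membered ring with two oxygens in it, both joined to C8. C8 is now a stereocentre, with its hydrogen and its trifluoromethyl group still in place. The methyl group stays on C3, the furan ring stays on C4, and O1 stays on C7 as a carbonyl oxygen.

How do the changes fit around that ring? O6 gives up its double bond to C3 and takes a single bond to C8. C3 takes up a double bond to C4. C4 gives up its double bond to C7, and C7 takes on O10. O10 gives up its double bond to C8, and the loop is closed.

All of this belongs to the same step, with one saddle point. How high does that saddle point stand?

Each number in a solvent rests on single points at the gas-phase geometries, in electronic energy at B3LYP-D3(BJ)/def2-SVP, and is set against the gas phase; the barrier is counted from the complex of the two partners; up to 0.5 kcal/mol counts as about the same. The calculation finds a barrier of 7.3 kcal/mol in the gas phase for this step. For acetonitrile, the conductor-like model leaves the barrier unchanged to the tenth of a kcal/mol; SMD lowers it by 0.2 kcal/mol: both count as about the same as in the gas phase. For toluene, the conductor-like model raises the barrier by 0.1 kcal/mol; SMD leaves it unchanged to the tenth of a kcal/mol: both count as about the same as in the gas phase. Between the two solvents in the conductor-like model the barrier differs by 0.1 kcal/mol, which counts as about the same.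

Charges are IAO charges. The labelled atoms are C3, C4, C7, O1, O6, C8 and O10, the atoms of the ketene, the acetyl carbonyl and the aldehyde group as drawn, and at them O6-C8 and C7-O10 form, C3-C4, O6-C3, C4-C7 and C8-O10 change their order, and C7-O1 stands as a double bond on both sides. The labelled atoms bear about as much charge, whatever its sign, at the transition state as at the reactant end of the path. In every 100 steps computed alike whose labelled atoms bear about as much charge, signs aside, at the transition state, acetonitrile in the conductor-like model lowers the barrier in 47, raises it in 18 and leaves it about the same in 35: this step belongs to the 35 with about the same barrier; in SMD acetonitrile leaves this step's barrier about the same.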